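`C[C:8](C#N)=[N+:6]=[N-:7].C1CC[C:3](=[S:5])C1`

Let us stand at the board and draw the ring of five atoms in which the bonds change: C8, N6, N7, C3 and S5. The whole step, with these atoms labelled, is `C[C:8](C#N)=[N+:6]=[N-:7].C1CC[C:3](=[S:5])C1>>C[C@@:8]1(C#N)[N:6]=[N:7][C:3]2(CCCC2)[S:5]1`. As drawn, from left to right, this step is a 1,3-dipolar cycloaddition of a diazo compound to a thiocarbonyl group.

We read the left-hand side atom by atom. In the diazo compound, C8 carries a methyl group and a cyano group and is double-bonded to N6. N6 bears the positive formal charge and is double-bonded to N7, the terminal nitrogen, which bears the negative formal charge. In the thiocarbonyl compound, C3 belongs to a carbocycle of five atoms and carries S5 through a double bond.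

Now the right-hand side. Two bonds form: C8-S5 joins the carbon of the diazo unit to the sulfur, and N7-C3 joins the terminal nitrogen to the ring carbon. C8-N6 drops to a single bond, and S5-C3 drops to a single bond. In the drawn product, C3 stands in two rings, and C8 keeps its methyl and cyano groups.

We need two conventions for the walk along the path. For the energies, barriers are counted from the complex of the two partners; unless something else is named they are given in electronic energy, in the gas phase, at B3LYP-D3(BJ)/def2-SVP. For the bonds, the bond orders are of Wiberg's kind, in the IAO basis and the charges are IAO charges.

Where on this path does the transition state lie? The transition state comes at 43% of the stretch of the path in which the bonds change. At that saddle point our eyes go to C8-S5 and N7-C3, and at 43% of the stretch of the path in which the bonds change the electronic energy at B3LYP-D3(BJ)/def2-SVP in the gas phase is 14.6 kcal/mol above the complex of the two partners, with C8-S5 at 2.46 Å (bond order 0.32), N7-C3 at 2.17 Å (0.34). For the step as a whole we get a barrier in electronic energy above the complex of the two partners at B3LYP-D3(BJ)/def2-SVP in the gas phase that comes to 14.6 kcal/mol. Right beside it we set a barrier in electronic energy above the complex of the two partners at ωB97M-V/def2-TZVP//B3LYP-D3(BJ)/def2-SVP in the gas phase that comes to 15.9 kcal/mol.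

How far have the bond changes come at this saddle point? Judged by how far the bond changes have come at the transition state, 34% on average (under 40% early, over 60% late), the transition state is early; the per cent of the stretch says where it lies on the way, which is another measure.

Now we take the two new bonds on their own, C8-S5 on the sulfur side and N7-C3 on the nitrogen side. Do they change together, or one after the other? Along the path N7-C3 and C8-S5 change together. And where along the stretch does each reach its midpoint? C8-S5 is half changed at 55% of the stretch of the path in which the bonds change, and N7-C3 is half changed at 55% of that stretch. The path runs in one stage.

We walk on along the path and look again at C8-S5 and N7-C3, where at 74% of the stretch of the path in which the bonds change the electronic energy at B3LYP-D3(BJ)/def2-SVP in the gas phase is 4.2 kcal/mol above the complex of the two partners, with C8-S5 at 2.19 Å (bond order 0.70), N7-C3 at 1.80 Å (0.72). At 74% of that stretch the path is not yet at its end: the energy there lies 19.8 kcal/mol above the minimum at the product end of the path. The calculation gives a reaction energy of -15.6 kcal/mol in electronic energy between the minima at the two ends of the path at B3LYP-D3(BJ)/def2-SVP in the gas phase. This step's reaction energy is better taken from ωB97M-V/def2-TZVP, which on the same geometries gives -24.6 kcal/mol.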